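In `c1cccc(c1)C[N:7](Cc1ccccc1)[C@@H](CO)CC.[CH3:8][Cl:2]>>C(C)[C@@H]([N+:7](Cc1ccccc1)([CH3:8])Cc1ccccc1)CO.[Cl-:2]`, N7 carries two benzyl groups and a stereogenic carbon that bears an ethyl group and a hydroxymethyl group, and it has no hydrogen. C8 is a methyl carbon, with three hydrogens and Cl2 as its neighbours. Between the two sides, the N7-C8 bond forms and the C8-Cl2 bond breaks; the product has a positive formal charge on N7, and Cl2 stands as a chloride ion. In kind, the step is a displacement of halide from an alkyl halide by a tertiary amine. One and the same saddle point lies between these two sides, and its barrier can be quoted as several numbers. How high is it in bare electronic energy? Where does it stand once free energy replaces electronic energy? And what does the number become when the zero of the count moves? Throughout, the scale is gas-phase electronic energy, from the separated molecules, save where noted. OrbMol v2 (a neural network potential) provided coordinates and energies. This step has a barrier of 27.7 kcal/mol, in electronic energy, above the isolated molecules. The next kind of energy is free energy, and its soft vibrations need a treatment of their own. In the treatment of low modes after Grimme, the entropy of each vibration lies between that of a harmonic oscillator and that of a free rotor, the softer the vibration the closer to the rotor, while zero-point energy and enthalpy stay harmonic. On this footing this step has a barrier of 42.4 kcal/mol, in free energy (low modes treated after Grimme, at 298 K and 1 atm), above the separate molecules. In free energy, the barrier from the isolated molecules is 14.7 kcal/mol higher than in electronic energy. The count also has a second possible zero. The two partners, bound to each other, form a minimum of their own, and a barrier can be counted from there as well. The saddle point then stands at a barrier of 32.2 kcal/mol, in electronic energy, above the complex of both partners. Counting from the complex of both partners instead of the separated molecules puts 4.5 kcal/mol on the electronic barrier. The free-energy counterpart is a barrier of 35.4 kcal/mol, in free energy, above the two partners' complex. The barrier is that of one initial conformer. The potential was trained to match ωB97M-V in def2-TZVPD.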